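The groups around the reacting atoms can be read from the drawing `c1(F)cc2c(cc1)n(Cc1ccc(Cl)cc1)c(n2)[C@H]1CC=CC[CH:7]1.[CH2:3]=[CH:5]C(OC)=O>>Clc1ccc(cc1)Cn1c(nc2cc(ccc12)F)[C@H]1CC=CC[C@@H:7]1[CH2:3][CH:5]C(=O)OC`. The substrate has a six-membered carbocycle holding one ring double bond. Attached to that carbocycle is a fused bicyclic nitrogen heterocycle, with a fluorine on its benzene ring and a chlorobenzyl group on one nitrogen. C7 is the radical carbon of the carbocycle: it carries one hydrogen, one of its ring neighbours bears the heterocycle, and the other is a methylene group. In the methyl acrylate, C3 is the terminal methylene carbon of the alkene, and C5 is the alkene carbon that bears the ester group. Between the two sides of the drawing, C7-C3 forms and C3-C5 becomes a single bond. In the product, C5 carries the radical, next to the ester group. What happens here is an addition of a carbon radical to an alkene that bears an acceptor group.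

Two questions about the transition state stand open. How far apart are C7 and C3 there? And how much lengthening does the alkene bond show? The methyl acrylate gives the reference, a C3-C5 distance of 1.33 Å at the start of the path. The calculated transition state has C3-C5 of length 1.35 Å at the saddle point and a C7-C3 distance of 2.32 Å in the transition state. The remaining structure has a C7-C3 separation of 1.54 Å at the path's end and a C3-C5 distance of 1.48 Å at the end of the path.

What remains is the energy: how high does the barrier lie, and where does the step finish? Both energies and geometries were obtained with OrbMol v2 (a neural network potential). Here, counting starts at the complex of both partners, with gas-phase free energy (low modes after Grimme, 298 K, 1 atm). For this addition the computation gives a 5.8 kcal/mol barrier. The step as a whole comes with a reaction energy of -24.3 kcal/mol, from start to end of the path. The start is one located arrangement of the partners, in one conformer, which need not be the lowest. The potential approximates ωB97M-V in def2-TZVPD.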